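`Br/[CH:2]=[CH:4]/[CH:3]=[CH2:7].O=C1CC[CH:9]=[C:8]1Br`

Notes to self on what "the barrier" means for this cycloaddition. The ring in which the bonds change has six atoms: C2, C4, C3 and C7 from `Br/[CH:2]=[CH:4]/[CH:3]=[CH2:7]`, C9 and C8 from `O=C1CC[CH:9]=[C:8]1Br`. C7-C9 forms and C2-C8 forms. C3-C4 rises to a double bond. C7-C3, C4-C2 and C9-C8 each drop to a single bond. The transition state is endo, and the product is `O=C1CC[C@@H:9]2[CH2:7][CH:3]=[CH:4][C@H:2](Br)[C@:8]12Br`, with a bromine on C2 and another on C8.

Questions to keep open. How high is the saddle point above the two molecules? By how much does that number move with the kind of energy, and by how much with the level or the medium?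

Convention before any energy: the level is ωB97M-V/def2-TZVP//B3LYP-D3(BJ)/def2-SVP in the gas phase and the energies are given in electronic energy, unless something else is named; a barrier is counted from the separated molecules. The starting number is a barrier of 19.2 kcal/mol in electronic energy above the separated molecules at ωB97M-V/def2-TZVP//B3LYP-D3(BJ)/def2-SVP in the gas phase.

Now the ladder of energy kinds. With the vibrational ground state included I get a barrier of 21.1 kcal/mol in electronic energy with zero-point energy above the separated molecules at ωB97M-V/def2-TZVP//B3LYP-D3(BJ)/def2-SVP in the gas phase. The thermal step gives a barrier of 20.3 kcal/mol in enthalpy above the separated molecules at ωB97M-V/def2-TZVP//B3LYP-D3(BJ)/def2-SVP in the gas phase. The free energy of activation is the free energy of the transition state minus that of the starting molecules, at a fixed temperature and standard state. Here it comes out as a barrier of 35.1 kcal/mol in free energy (harmonic, 1 atm) above the separated molecules at ωB97M-V/def2-TZVP//B3LYP-D3(BJ)/def2-SVP in the gas phase. As a correction on its own, going from electronic energy to free energy (harmonic, 1 atm) at B3LYP-D3(BJ)/def2-SVP in the gas phase raises the barrier, counted from the separated molecules, by 15.9 kcal/mol. Treating the low modes differently leaves a barrier of 35.7 kcal/mol in free energy (low modes after Grimme, 1 atm) above the separated molecules at ωB97M-V/def2-TZVP//B3LYP-D3(BJ)/def2-SVP in the gas phase.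

Next, the same geometries at other levels: with the saddle point and the minima on both sides kept as optimised at B3LYP-D3(BJ)/def2-SVP, the barrier in electronic energy above the separated molecules in the gas phase comes to 10.7 kcal/mol at B3LYP-D3(BJ)/def2-SVP, 11.2 kcal/mol at B3LYP-D3(BJ)/6-31G(d), 15.2 kcal/mol at B3LYP-D3(BJ)/def2-TZVP, 9.0 kcal/mol at PBE0-D3(BJ)/def2-SVP and 19.2 kcal/mol at ωB97M-V/def2-TZVP. Against the geometry's own level, in electronic energy in the gas phase, the change from B3LYP-D3(BJ)/def2-SVP to B3LYP-D3(BJ)/def2-TZVP//B3LYP-D3(BJ)/def2-SVP raises the barrier, counted from the separated molecules, by 4.5 kcal/mol. For the other functional, in electronic energy in the gas phase, the change from B3LYP-D3(BJ)/def2-SVP to PBE0-D3(BJ)/def2-SVP//B3LYP-D3(BJ)/def2-SVP lowers the barrier, counted from the separated molecules, by 1.6 kcal/mol.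

Then the media. For the polar continuum, going from the gas phase to the SMD (solvation model based on density) continuum model of acetonitrile at B3LYP-D3(BJ)/def2-SVP, in electronic energy, moves the barrier, counted from the separated molecules, by 0.8 kcal/mol, which counts as about the same. For the other solvent, going from the gas phase to the SMD (solvation model based on density) continuum model of toluene at B3LYP-D3(BJ)/def2-SVP, in electronic energy, raises the barrier, counted from the separated molecules, by 1.4 kcal/mol.

Back to the standard state, the rung I skipped: the calculation ends at a barrier of 33.8 kcal/mol in free energy (low modes after Grimme, 1 M) above the separated molecules at ωB97M-V/def2-TZVP//B3LYP-D3(BJ)/def2-SVP in the gas phase.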